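The groups on the reacting atoms can be read from the step as drawn, `c1coc([C:7](CCC/[CH:4]=[CH:6]/[CH:1]=[CH2:9])=[CH2:5])c1>>c1coc([C@@:7]23CCC[C@@H:4]2[CH:6]=[CH:1][CH2:9][CH2:5]3)c1`. As drawn, from left to right, this step is an intramolecular Diels-Alder reaction. C7 bears a furan ring, attached through the ring carbon next to oxygen, and it is the inner carbon of an alkene whose outer end, C5, is a methylene group. A tether of three methylene groups runs from C7 to C4. C4 carries one hydrogen and stands at one end of a diene, whose two double bonds are C4-C6 and C1-C9, joined through the single bond C6-C1. C9 is the methylene end of that diene, and the double bond C4-C6 is drawn trans. The reactant is one molecule that holds both the diene and the alkene in an open chain; the product is one molecule with a bicyclic core. Two new bonds stand on the product side: C9-C5 and C4-C7. C5-C7 drops to a single bond, and so do C9-C1 and C6-C4, while C1-C6 rises to a double bond. The atoms C4, C6, C1, C9, C5 and C7 make up a six-membered ring. The tether and C4-C7 close a five-membered ring, fused to the six-membered ring at that bond. C4 and C7 are the ring-fusion carbons of the product, and both are drawn as stereocentres. A reaction energy here is the product side's energy less the reactant side's, taken between the reactant and the product, each at its lowest located minimum; in this class one molecule becomes another; everything here is at B3LYP-D3(BJ)/def2-SVP in the gas phase, the geometries and harmonic frequencies too. This step has an electronic reaction energy of -29.7 kcal/mol; with zero-point energy it stands at -26.1 kcal/mol: a correction of +3.6 kcal/mol. Every vibration keeps some energy even at absolute zero, its zero-point energy; as many molecules leave as entered, and what changes is how stiff the vibrations are. Across all classes, over 14,077 computed steps in which one molecule becomes another (none larger than 26 non-hydrogen atoms), the corrections have their median at 0.0 kcal/mol; -0.9 kcal/mol to +1.8 kcal/mol holds four in five; without a class to go by, the estimate is the electronic reaction energy itself, give or take 1.8 kcal/mol. The 360 steps counted for this class have their median correction at +4.1 kcal/mol, and four in five of the corrections lie between +3.6 kcal/mol and +4.6 kcal/mol; this step lies at the lower end of that range. To estimate the reaction energy with zero-point energy of a further step of this class, add 4.1 kcal/mol to its electronic reaction energy and allow 0.5 kcal/mol (how far that range reaches from its median); both margins are on the correction between the two kinds of energy, neither on the level's own error. Here the rule by the count of molecules leaves -29.7 kcal/mol as it stands, and the calculation gives -26.1 kcal/mol: a gap of 3.6 kcal/mol, outside that rule's margin of 1.8 kcal/mol. The class's rule, worked likewise: -29.7 kcal/mol plus 4.1 kcal/mol gives -25.6 kcal/mol, 0.5 kcal/mol from the computed -26.1 kcal/mol, inside the class's margin of 0.5 kcal/mol; of the two the class's rule lands nearer.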